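One bond has to be made and one broken at the carbonyl carbon in `C[C:4](=O)[N:2](C)/[C:8](C)=[N:5]/c1ccccc1>>C[C:4](=O)[N:5](c1ccccc1)/[C:8](C)=[N:2]/C`: C4-N5 forms and C4-N2 breaks. As drawn, from left to right, this step is a 1,3-shift of an acyl group between the two nitrogens of an amidine. Nothing else is drawn on either side of the arrow: one molecule goes in, one comes out, and the two have the same atoms. Four atoms carry the change: C4, N2, C8 and N5. Start with the reactant, `C[C:4](=O)[N:2](C)/[C:8](C)=[N:5]/c1ccccc1`. C8 is the carbon in the middle of the amidine. It carries a methyl group, a double bond to N5 and a single bond to N2. N5 bears a phenyl ring, a six-membered ring with no further groups on it, and apart from that ring and C8 it has no other partner. N2 has three single bonds: to C8, to a methyl group and to C4. C4 is the carbonyl carbon of an acetyl group, with a double bond to oxygen and a methyl group of its own. Neither nitrogen carries a hydrogen, and neither side of the arrow shows a formal charge. No bond of the phenyl ring changes, and the methyl groups on C8 and N2 keep their places, as does the oxygen on C4. Between the two nitrogens the framework changes as well: N2-C8 rises to a double bond and C8-N5 drops to a single bond. The product, `C/[N:2]=[C:8](\C)[N:5]([C:4](C)=O)c1ccccc1`, is new in this: N5 now bears the acetyl group beside its phenyl ring and C8, and N2 bears C8 and its methyl group alone. The geometries come from B3LYP-D3(BJ)/def2-SVP; the barriers, electronic energies in the gas phase, count from the reactant at its lowest located minimum. At M06-2X/def2-TZVP this step's barrier is 34.3 kcal/mol, at ωB97M-V/def2-TZVP 32.6 kcal/mol: a move by -1.7 kcal/mol. The class's own record, 49 steps computed alike: a median move of -1.7 kcal/mol, eight of ten from -2.0 kcal/mol to -1.3 kcal/mol: this step lies inside that span. What to allow for on a next step of this class computed alike: 0.4 kcal/mol around the barrier at M06-2X/def2-TZVP with the class's median added, as in eight of ten or more of these steps. For this step too the sum came within the allowance: 32.6 kcal/mol, 0.0 kcal/mol from its barrier at ωB97M-V/def2-TZVP; taken as it is, the barrier at M06-2X/def2-TZVP misses that at ωB97M-V/def2-TZVP by 1.7 kcal/mol; this step is one of the 49 steps counted.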